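We start at the far end of the board with the drawing: `COc1c(-c2[cH:1][c:9](-[c:7]3cccc[cH:10]3)[n:8](-[c:5]3[cH:2]ccc[c:3]3[CH3:4])[n:6]2)ccc2occc12`. A methoxy group sits on the benzene half of a fused benzene and furan pair. The carbon beside it carries a pyrazole, a five-membered ring with N6 and N8 bonded to each other. We walk round that ring through C1 to C9, which holds a phenyl group through C9-C7, and on to N8. From N8 a tolyl group hangs through C5, and N8-C5 is the bond we watch. We hold the pyrazole still in our minds and let the tolyl ring swing. No bond forms or breaks: this is the passage of two joined aromatic rings through a common plane. Of the four atoms beside the axis, C3 bears a methyl group, C2 bears a hydrogen, C9 bears an aryl ring and N6 is bare. The structures and energies were computed with the neural network potential OrbMol v2. In the flat form C9 lines up with C2, and N6 with C3. A second flat form, C9 beside C3, was left out.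

The forecaster read the tolyl ring on N8 as strongly turned out of the pyrazole at the start, with the phenyl group on C9 crowding one side and the methyl on C3 pushing against N6 on the other. The two neighbouring aryl rings were taken to sit in a loose, offset face-to-face arrangement that gained some attraction. The ring was not thought to stand fully perpendicular, since some conjugation with the pyrazole survived and the five-membered ring splayed its substituents apart. In the flat form, the methyl passing the lone pair of N6 looked like the mild route, costing only a little. The harder contact was judged to be H2 pressing against C7 and its phenyl group, which had to turn almost perpendicular, leaving H2 against the face of that ring while the angles at C9 and C5 opened. Some conjugation came back in the flat form, but the attraction between the stacked rings was lost. Adding the methyl contact, the hydrogen contact and the lost attraction, the forecaster settled on a moderate barrier.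

Now we set the forecast aside and read the calculation, atom by atom. The potential stands in for ωB97M-V in def2-TZVPD. We trace the turn along the axis first. The twist about N8-C5 moves from about 60° at the outset to 1° at the top and to about 60° at the finish. The torsion angle C9-N8-C5-C3 is -179° at the top. N8-C5 moves from 1.43 Å through 1.44 Å at the top to 1.43 Å. The group joined through C9-C7 turns as well. We stand at the top now and read both edges of the tolyl ring. Where C9 passes C2, the nearest approach is C7···H2 at 2.21 Å, and where N6 passes C3, the nearest approach is N6···H4 at 2.48 Å. What does the top cost us? The scale is gas-phase electronic energy, from the starting form, if nothing else is said. The computation gives a barrier of 9.4 kcal/mol in electronic energy and a barrier of 10.7 kcal/mol in free energy at 298 K, low modes after Grimme. One initial conformer stands behind the barrier. The start and the finish carry the same drawing, and we compare their energies next. The end minus the start is 0.0 kcal/mol in electronic energy, too little to call one the lower, and in free energy at 298 K the end lies at 0.0 kcal/mol against the start. We hold all of this against the forecast on the board. The guess for the barrier in electronic energy, 6.5 kcal/mol, ended up 2.9 kcal/mol too low. The guess of 65° for the twist at the start was about 5° too wide.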